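Let us start with what is drawn on the board. The imine `C/[N:1]=[CH:3]/c1ccc(Cl)cc1` carries a methyl group on N1 and a para-chlorophenyl ring on C3, and C3 also bears one hydrogen. Its partner is `[BH3-:8][NH3+:6]`: B8 with a formal negative charge, N6 with a formal positive charge, and hydrogens on both atoms. With labels the step is `[BH3-:8][NH3+:6].C/[N:1]=[CH:3]/c1ccc(Cl)cc1>>[BH2:8][NH2:6].C[NH:1][CH2:3]c1ccc(Cl)cc1`.

We read the bond changes straight off the two sides. H6 sits on N6 at the start and on N1 at the end: H6-N6 breaks and H6-N1 forms. H8 sits on B8 at the start and on C3 at the end: B8-H8 breaks and H8-C3 forms. C3-N1 drops to a single bond, and what remains are the amine `CNCc1ccc(Cl)cc1` and the fragment `BN`.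

The saddle point and the minima on both sides are optimised at B3LYP-D3(BJ)/def2-SVP; every other level is a single point on those geometries. Two questions are open. How high is the barrier for handing over the two hydrogens? And what does the choice of level do to that number?

Before any energy we fix our convention: unless something else is named, an energy here is an electronic energy at B3LYP-D3(BJ)/def2-SVP in the gas phase, and a barrier is counted from the separated molecules.

We take the shifts one level after another, as the names stand on our list. Here going from B3LYP-D3(BJ)/def2-SVP to B3LYP-D3(BJ)/def2-TZVP//B3LYP-D3(BJ)/def2-SVP, in electronic energy in the gas phase, raises the barrier, counted from the separated molecules, by 4.1 kcal/mol. With the next name on our list, going from B3LYP-D3(BJ)/def2-SVP to M06-2X/def2-TZVP//B3LYP-D3(BJ)/def2-SVP, in electronic energy in the gas phase, raises the barrier, counted from the separated molecules, by 5.7 kcal/mol. Two names remain. For the one, going from B3LYP-D3(BJ)/def2-SVP to ωB97M-V/def2-TZVP//B3LYP-D3(BJ)/def2-SVP, in electronic energy in the gas phase, raises the barrier, counted from the separated molecules, by 7.1 kcal/mol. For the other, going from B3LYP-D3(BJ)/def2-SVP to ωB97X-D/def2-TZVP//B3LYP-D3(BJ)/def2-SVP, in electronic energy in the gas phase, raises the barrier, counted from the separated molecules, by 5.8 kcal/mol.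

Now we write the barriers themselves in a row, in that order of levels: on the geometries optimised at B3LYP-D3(BJ)/def2-SVP, the saddle point's and those of the minima on both sides, the barrier in electronic energy above the separated molecules in the gas phase comes to 7.1 kcal/mol at B3LYP-D3(BJ)/def2-SVP, 11.2 kcal/mol at B3LYP-D3(BJ)/def2-TZVP, 12.7 kcal/mol at M06-2X/def2-TZVP, 14.1 kcal/mol at ωB97M-V/def2-TZVP and 12.8 kcal/mol at ωB97X-D/def2-TZVP.

What of the other side of the step, amine and boron fragment set apart from each other? To begin, the calculation gives a reaction energy in electronic energy between the separate, relaxed molecules of the two sides at B3LYP-D3(BJ)/def2-SVP in the gas phase that comes to -23.6 kcal/mol. Then we find a reaction energy in electronic energy between the separate, relaxed molecules of the two sides at B3LYP-D3(BJ)/def2-TZVP//B3LYP-D3(BJ)/def2-SVP in the gas phase that comes to -23.0 kcal/mol. Next we note a reaction energy in electronic energy between the separate, relaxed molecules of the two sides at M06-2X/def2-TZVP//B3LYP-D3(BJ)/def2-SVP in the gas phase that comes to -26.1 kcal/mol. Then stands a reaction energy in electronic energy between the separate, relaxed molecules of the two sides at ωB97M-V/def2-TZVP//B3LYP-D3(BJ)/def2-SVP in the gas phase that comes to -25.3 kcal/mol. The row closes with a reaction energy in electronic energy between the separate, relaxed molecules of the two sides at ωB97X-D/def2-TZVP//B3LYP-D3(BJ)/def2-SVP in the gas phase that comes to -25.9 kcal/mol.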